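`N#Cc1ccc([N:8]=[N+:1]=[N-:7])cc1.C1C[CH:4]=[CH:9]O1`

The ring on our board has five atoms: N8, N1 and N7 of the azide `N#Cc1ccc([N:8]=[N+:1]=[N-:7])cc1`, and C4 and C9 of the alkene `C1C[CH:4]=[CH:9]O1`. Let us look at what each of those atoms carries. N8 bears the aryl ring with its cyano group, N7 is the bare terminal nitrogen, and N1 is the middle atom of the chain. Across from them, C9 carries the ring oxygen, and C4 carries a ring methylene. The aryl ring and the cyano group stay as drawn on both sides of the arrow, and we can leave them alone.

Two new bonds have to close, and the chain can meet the alkene in two ways. Path 1 is this one: `N#Cc1ccc([N:8]=[N+:1]=[N-:7])cc1.C1C[CH:4]=[CH:9]O1>>N#Cc1ccc([N:8]2[N:1]=[N:7][C@H:9]3OCC[C@@H:4]23)cc1`. Here N8-C4 forms and N7-C9 forms, and the aryl-bearing nitrogen ends up on the carbon with no oxygen. Path 2 is the other pairing: `N#Cc1ccc([N:8]=[N+:1]=[N-:7])cc1.C1C[CH:4]=[CH:9]O1>>N#Cc1ccc([N:8]2[N:1]=[N:7][C@H:4]3CCO[C@@H:9]23)cc1`. Here N8-C9 forms and N7-C4 forms, and the aryl-bearing nitrogen ends up on the carbon that carries the oxygen. On both paths C4-C9 drops to a single bond, and N8-N1 drops to a single bond too.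

We have the same atoms, the same ring size and two pairings. One convention goes up on the board now: by bond order is meant the Wiberg bond order in the IAO basis, at B3LYP-D3(BJ)/def2-SVP. Then we have our questions. At each transition state, how far have the two new bonds come, and do they keep pace with each other? And how high does each transition state stand?

Now path 1. Its saddle point shows N8-C4 at 2.19 Å and N7-C9 at 2.14 Å at the transition state of path 1. And how far have these bonds come? The two forming bonds have made 34% of their change in bond order on average.

Now we redraw the pairing for path 2. The optimised structure has N8-C9 at 2.38 Å and N7-C4 at 2.07 Å at the transition state of path 2. We put the same question here, and the two forming bonds have made 30% of their change in bond order on average.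

Next come the heights, and we fix our terms for them: here the level is ωB97M-V/def2-TZVP//B3LYP-D3(BJ)/def2-SVP in the gas phase, energies are told in electronic energy and a barrier is measured from the separated molecules, save where something else is named. Writing both saddle points on one energy axis, from path 2 to path 1 the barrier in electronic energy above the separated molecules at ωB97M-V/def2-TZVP//B3LYP-D3(BJ)/def2-SVP in the gas phase goes up by 4.7 kcal/mol, from 14.9 kcal/mol to 19.6 kcal/mol. With those two heights in front of us, path 2 is favoured over path 1, of the paths computed. What about the two products themselves? The reaction energy in electronic energy between the separate, relaxed molecules of the two sides at ωB97M-V/def2-TZVP//B3LYP-D3(BJ)/def2-SVP in the gas phase on path 2, -38.3 kcal/mol, is lower than that on path 1, -34.8 kcal/mol.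

Let us go back to the transition states, one question at a time. Where does each stand along its path? The transition state is early in both paths. Do the two paths differ in how much bond making they have done? The mean share of their change in bond order that the two forming bonds have made at the transition state of path 2, 30%, and that at the transition state of path 1, 34%, are about the same. Do the new bonds keep pace within each pair? The synchronicity at the transition state of path 2, 0.69, is smaller than that at the transition state of path 1, 0.93. Which of the two new bonds has come further on path 2? At the transition state of path 2, N7-C4 is further along than N8-C9. The distances there read the same way on the board, and N7-C4 at the transition state of path 2, 2.07 Å, is shorter than N8-C9, 2.38 Å. On path 1 we lay the two distances next to each other, and N8-C4 at the transition state of path 1, 2.19 Å, is longer than N7-C9, 2.14 Å.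

One more pair of barriers goes on the board beside the earlier pair. The barrier in electronic energy above the separated molecules at B3LYP-D3(BJ)/def2-SVP in the gas phase on path 1, 12.8 kcal/mol, is higher than that on path 2, 7.7 kcal/mol.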